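Acetyl member: `CC(=O)[C@:1]1(C)[CH2:9][CH:6]=[N:4]1>>CC(=O)/[C:1](C)=[N:4]/[CH:6]=[CH2:9]`

Acetoxy member: `CC(=O)O[C@:1]1(C)[CH2:9][CH:6]=[N:4]1>>CC(=O)O/[C:1](C)=[N:4]/[CH:6]=[CH2:9]`

Read from left to right, both reactions drawn here are of one class: each is a four-electron ring opening of a 1-azetine.

Same in the acetyl member and the acetoxy member: the ring. Each reactant is a four-membered ring with one nitrogen and one carbon-nitrogen double bond inside it. Going round, the ring runs C1, C9, C6, N4 and back to C1; C9 is a methylene, and C6 carries one hydrogen and is double-bonded to N4. C1 holds a methyl group and the varied group. In both reactions C9-C1 breaks and the ring opens; no new atom pair gets joined. Then C9-C6 rises to a double bond, N4-C1 rises to a double bond and C6-N4 drops to a single bond. The group on C1 is what differs: acetyl in the acetyl member, attached through its carbonyl carbon; acetoxy in the acetoxy member, attached through an oxygen. C1 is an end of the breaking bond, so the varied group sits directly on a reacting atom. The products are open chains: a vinyl group on N4, and C1 still bearing the methyl and the varied group.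

Two barriers that lie 1.0 kcal/mol or less apart count as too close to call; the kind of energy and the level stay the same throughout: electronic energy, at B3LYP-D3(BJ)/def2-SVP; the two barriers have one kind of zero: the reactant at its lowest located minimum; the geometries come from the gas phase for both media. The acetyl member comes to a barrier of 34.0 kcal/mol in the gas phase, the acetoxy member to one of 28.8 kcal/mol; the acetoxy member's is the lower by 5.2 kcal/mol. In a conductor-like polarizable continuum model of acetonitrile the barrier is 34.5 kcal/mol for the acetyl member and 30.1 kcal/mol for the acetoxy member; the gap is 4.4 kcal/mol, and the lower barrier is the acetoxy member's. From the gas phase to the conductor-like model of acetonitrile the acetyl member's barrier moves by +0.5 kcal/mol and the acetoxy member's by +1.3 kcal/mol; the acetoxy member's barrier less the acetyl member's makes a gap of -5.2 kcal/mol before the change and of -4.4 kcal/mol after, a move of 0.8 kcal/mol. Among 399 counted pairs that 336 reactions of the class form, the median size of a barrier's move is 0.4 kcal/mol, that of a gap's move 0.4 kcal/mol; 0.9 kcal/mol or less holds for eight of ten gaps; where the gap is called in the gas phase, in 266 pairs, the order holds in the conductor-like model of acetonitrile in 248, turns in none and is too close to call in 18; this pair is among those counted. Where a further pair of the class comes in, the gap in the conductor-like model of acetonitrile is estimated as the gap in the gas phase, plus or minus 0.9 kcal/mol in eight cases of ten; a single barrier moves no further here than a gap: 0.4 kcal/mol in the median against 0.4 kcal/mol; these numbers leave aside how near the continuum model comes to the truth. This pair's gap moves by 0.8 kcal/mol, within the 0.9 kcal/mol that eight of ten keep; the acetoxy member has the lower barrier in the gas phase and in the conductor-like model of acetonitrile alike: the order holds.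

How often such an estimate holds was counted on some computed cases of the class; for further cases it may hold less often.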